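Let us start from the ring of atoms in which the bonds change, and to see it we write the step on the board: `CC(=O)[C:2]#[N+:4][O-:9].COC[C:1](c1ncco1)=[O:7]>>COC[C@@:1]1(c2ncco2)[O:9][N:4]=[C:2](C(C)=O)[O:7]1`. On the left, C2 carries an acetyl group and a triple bond to N4, and N4 carries O9; N4 bears the positive formal charge and O9 the negative one. The partner is a ketone: C1 holds a double bond to O7, a methoxymethyl group and a five-membered ring with one nitrogen and one oxygen. At the saddle point the reacting atoms form a ring of five atoms: C2, N4, O9, C1 and O7. The step drawn here, read from left to right, is a 1,3-dipolar cycloaddition of a nitrile oxide to a carbonyl group. Two bonds form, C2-O7 and O9-C1. O7-C1 drops to a single bond, and C2-N4, drawn triple on the left, is drawn double on the right.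

We locate this saddle point and the minima on both sides by optimisation at B3LYP-D3(BJ)/def2-SVP, the geometry's own level. Every other level on our list is a single point on those geometries. Two questions are open. How high is the barrier at each level? And how far does each barrier stand from the one at the geometry's own level?

For everything on the board, unless the sentence names something else, read every energy as electronic energy at B3LYP-D3(BJ)/def2-SVP in the gas phase and every barrier as measured from the separated molecules.

We begin with the geometry's own level, where the calculation finds a 6.9 kcal/mol barrier at B3LYP-D3(BJ)/def2-SVP in the gas phase, in electronic energy, above the separated molecules. The next single point brings an 8.1 kcal/mol barrier at PBE0-D3(BJ)/def2-SVP//B3LYP-D3(BJ)/def2-SVP in the gas phase, in electronic energy, above the separated molecules. The third line on the board carries an 11.0 kcal/mol barrier at ωB97X-D/def2-SVP//B3LYP-D3(BJ)/def2-SVP in the gas phase, in electronic energy, above the separated molecules. Then we write a 13.0 kcal/mol barrier at M06-2X/6-311+G(d,p)//B3LYP-D3(BJ)/def2-SVP in the gas phase, in electronic energy, above the separated molecules. The final line holds a 15.0 kcal/mol barrier at M06-2X/def2-TZVP//B3LYP-D3(BJ)/def2-SVP in the gas phase, in electronic energy, above the separated molecules.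

Now the reaction energies, in the same order of levels. We open this column with a reaction energy of -28.7 kcal/mol at B3LYP-D3(BJ)/def2-SVP in the gas phase, in electronic energy, between the separate, relaxed molecules of the two sides. Beneath it goes a reaction energy of -34.0 kcal/mol at PBE0-D3(BJ)/def2-SVP//B3LYP-D3(BJ)/def2-SVP in the gas phase, in electronic energy, between the separate, relaxed molecules of the two sides. The third entry is a reaction energy of -34.2 kcal/mol at ωB97X-D/def2-SVP//B3LYP-D3(BJ)/def2-SVP in the gas phase, in electronic energy, between the separate, relaxed molecules of the two sides. Then comes a reaction energy of -35.6 kcal/mol at M06-2X/6-311+G(d,p)//B3LYP-D3(BJ)/def2-SVP in the gas phase, in electronic energy, between the separate, relaxed molecules of the two sides. The column closes with a reaction energy of -34.1 kcal/mol at M06-2X/def2-TZVP//B3LYP-D3(BJ)/def2-SVP in the gas phase, in electronic energy, between the separate, relaxed molecules of the two sides.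

That brings us to the second question, and we take the barriers line by line. On the second line, going from B3LYP-D3(BJ)/def2-SVP to PBE0-D3(BJ)/def2-SVP//B3LYP-D3(BJ)/def2-SVP, in electronic energy in the gas phase, raises the barrier, counted from the separated molecules, by 1.2 kcal/mol. On the third, going from B3LYP-D3(BJ)/def2-SVP to ωB97X-D/def2-SVP//B3LYP-D3(BJ)/def2-SVP, in electronic energy in the gas phase, raises the barrier, counted from the separated molecules, by 4.1 kcal/mol. On the fourth, going from B3LYP-D3(BJ)/def2-SVP to M06-2X/6-311+G(d,p)//B3LYP-D3(BJ)/def2-SVP, in electronic energy in the gas phase, raises the barrier, counted from the separated molecules, by 6.1 kcal/mol. And on the final line, going from B3LYP-D3(BJ)/def2-SVP to M06-2X/def2-TZVP//B3LYP-D3(BJ)/def2-SVP, in electronic energy in the gas phase, raises the barrier, counted from the separated molecules, by 8.1 kcal/mol.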